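Notes to self on one step and the many numbers that get called its barrier.

In the diazo partner `CC[CH:5]=[N+:1]=[N-:3]`, C5 carries an ethyl group and a hydrogen and is bonded to N1, the middle nitrogen, with N3 at the end of the chain. In the alkyne `[CH:9]#[C:6]C(F)F`, C6 carries a difluoromethyl group and C9 carries a hydrogen. Drawn with labels, the step is `CC[CH:5]=[N+:1]=[N-:3].FC(F)[C:6]#[CH:9]>>CC[C@H:5]1[N:1]=[N:3][C:6](C(F)F)=[CH:9]1`. The step drawn here, read from left to right, is a 1,3-dipolar cycloaddition of a diazo compound to an alkyne. The new bonds are C5-C9 and N3-C6, so the ethyl-bearing carbon ends up on the hydrogen-bearing alkyne carbon, and the difluoromethyl-bearing carbon ends up on the terminal nitrogen. In the same step C5-N1 drops to a single bond. The reacting atoms form a ring of five atoms at the transition state. The product `CC[C@@H:5]1[CH:9]=[C:6](C(F)F)[N:3]=[N:1]1` has a ring of five atoms, C5, N1, N3, C6 and C9, with a double bond between N1 and N3 and another between C6 and C9, and C5 still holds its ethyl group and hydrogen.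

How high should the climb be from these structures alone? The forecaster reasoned that the ethyl group would push up the electron density at C5. It thought that the difluoromethyl group would make the alkyne a better partner for that carbon. The forecaster concluded that the electron-poor alkyne and the open terminal carbon C9 should trim the barrier. The forecaster argued that new sigma bonds would replace pi bonds, so the step should run strongly downhill. It expected the gain to stay short of a fully conjugated ring's, since C5 would keep its hydrogen and ethyl group.

Now the calculated climb. Unless something else is named, barriers are counted from the separated molecules and given in electronic energy, in the gas phase, at ωB97M-V/def2-TZVP//B3LYP-D3(BJ)/def2-SVP. The saddle point has a barrier that comes to 10.0 kcal/mol in electronic energy above the separated molecules at ωB97M-V/def2-TZVP//B3LYP-D3(BJ)/def2-SVP in the gas phase. The blind forecast of 11.0 kcal/mol for the barrier in electronic energy above the separated molecules at ωB97M-V/def2-TZVP//B3LYP-D3(BJ)/def2-SVP in the gas phase came out 1.0 kcal/mol too high, which counts as a hit.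

That is the bare electronic number, so the other kinds of energy come next. First stop: the step has a barrier that comes to 11.0 kcal/mol in electronic energy with zero-point energy above the separated molecules at ωB97M-V/def2-TZVP//B3LYP-D3(BJ)/def2-SVP in the gas phase. Enthalpy is the second stop, and the step has a barrier that comes to 10.5 kcal/mol in enthalpy above the separated molecules at ωB97M-V/def2-TZVP//B3LYP-D3(BJ)/def2-SVP in the gas phase. With harmonic vibrations, the free energy shows a barrier that comes to 23.4 kcal/mol in free energy (harmonic, 1 atm) above the separated molecules at ωB97M-V/def2-TZVP//B3LYP-D3(BJ)/def2-SVP in the gas phase. Going from electronic energy to free energy (harmonic, 1 atm) at B3LYP-D3(BJ)/def2-SVP in the gas phase raises the barrier, counted from the separated molecules, by 13.4 kcal/mol. The treatment of the low modes is the next thing to vary, and the step then shows a barrier that comes to 23.9 kcal/mol in free energy (low modes after Grimme, 1 atm) above the separated molecules at ωB97M-V/def2-TZVP//B3LYP-D3(BJ)/def2-SVP in the gas phase.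

The reference concentration comes last. The standard state is the agreed concentration of each species, given as a pressure or as a molarity, at which its free energy is counted. On the molar standard state, the step shows a barrier that comes to 21.5 kcal/mol in free energy (harmonic, 1 M) above the separated molecules at ωB97M-V/def2-TZVP//B3LYP-D3(BJ)/def2-SVP in the gas phase. The low-mode treatment on that same standard state gives a barrier that comes to 22.0 kcal/mol in free energy (low modes after Grimme, 1 M) above the separated molecules at ωB97M-V/def2-TZVP//B3LYP-D3(BJ)/def2-SVP in the gas phase.

Now hold the geometries fixed and change the method. One set of structures, the saddle point and the minima on both sides as optimised at B3LYP-D3(BJ)/def2-SVP, gives a barrier in electronic energy above the separated molecules in the gas phase of 6.9 kcal/mol at B3LYP-D3(BJ)/def2-SVP, 5.5 kcal/mol at B3LYP-D3(BJ)/6-31G(d), 9.1 kcal/mol at M06-2X/6-311+G(d,p), 8.1 kcal/mol at M06-2X/6-31G(d) and 10.0 kcal/mol at ωB97M-V/def2-TZVP. Each of these can be set against the geometry's own level. In electronic energy in the gas phase, the change from B3LYP-D3(BJ)/def2-SVP to B3LYP-D3(BJ)/6-31G(d)//B3LYP-D3(BJ)/def2-SVP lowers the barrier, counted from the separated molecules, by 1.4 kcal/mol. The two remaining swaps change the functional. In electronic energy in the gas phase, the change from B3LYP-D3(BJ)/def2-SVP to M06-2X/6-31G(d)//B3LYP-D3(BJ)/def2-SVP raises the barrier, counted from the separated molecules, by 1.2 kcal/mol. In electronic energy in the gas phase, the change from B3LYP-D3(BJ)/def2-SVP to M06-2X/6-311+G(d,p)//B3LYP-D3(BJ)/def2-SVP raises the barrier, counted from the separated molecules, by 2.2 kcal/mol.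

Last comes where the step leads. The step has a reaction energy of -58.8 kcal/mol in electronic energy between the minima at the two ends of the path at ωB97M-V/def2-TZVP//B3LYP-D3(BJ)/def2-SVP in the gas phase. The same path shows a reaction energy of -54.4 kcal/mol in electronic energy between the minima at the two ends of the path at B3LYP-D3(BJ)/def2-SVP in the gas phase. The two sides also show a reaction energy of -62.7 kcal/mol in electronic energy between the separate, relaxed molecules of the two sides at ωB97M-V/def2-TZVP//B3LYP-D3(BJ)/def2-SVP in the gas phase. The blind forecast of -42.0 kcal/mol for the reaction energy in electronic energy between the separate, relaxed molecules of the two sides at ωB97M-V/def2-TZVP//B3LYP-D3(BJ)/def2-SVP in the gas phase came out 20.7 kcal/mol too high.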